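`C[C:6](=[O:4])[C:3](c1ccncc1)=[C:9]=[O:8].CO[C:2]#[CH:10]`

The one change between the two reactions stands on C2, a carbon of the alkyne: in one member it carries a methoxy group, in `C#COC`, and in the other a methyl group, in `C#CC`. The other reactant, `C[C:6](=[O:4])[C:3](=[C:9]=[O:8])c1ccncc1`, is the same in both, with its pyridine ring on C3 and its methyl group on C6. The methoxy member is drawn as `C[C:6](=[O:4])[C:3](c1ccncc1)=[C:9]=[O:8].CO[C:2]#[CH:10]>>CO[c:2]1[o:4][c:6](C)[c:3](-c2ccncc2)[c:9](=[O:8])[cH:10]1`. Two bonds form: O4-C2, from the acetyl oxygen to the alkyne carbon that bears the group, and C9-C10, from the ketene carbon that bears O8 to the alkyne carbon that bears hydrogen. The varied group sits directly on an atom that gains a bond, and C10, the other end of the triple bond, is its neighbour.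

How high is the barrier with each group? How far has each new bond come at the transition state, the one at C2 and the one at C10? How evenly do they change, and where does the step end?

Energies first: barriers are counted from the separated molecules; unless something else is named they are given in electronic energy, in the gas phase, at ωB97M-V/def2-TZVP//B3LYP-D3(BJ)/def2-SVP. In the calculation, from the methoxy member to the methyl member the barrier in electronic energy above the separated molecules at ωB97M-V/def2-TZVP//B3LYP-D3(BJ)/def2-SVP in the gas phase goes up by 9.2 kcal/mol, from 10.6 kcal/mol to 19.8 kcal/mol.

Now to the transition states of the two members; by bond order is meant the Wiberg bond order in the IAO basis, at B3LYP-D3(BJ)/def2-SVP. The group stands on C2. The next bond to ask about is O4-C2. How much of its change has it made in each member? The share of its change in bond order that O4-C2 has made at the transition state of the methyl member, 9%, is larger than that at the transition state of the methoxy member, 2%. Then comes C9-C10, at the neighbouring alkyne carbon, and the same question: the share of its change in bond order that C9-C10 has made at the transition state of the methoxy member, 26%, is smaller than that at the transition state of the methyl member, 37%. Inside each member, which of the two new bonds has come further? C9-C10 is further along than O4-C2 at the transition state of the methoxy member, and at the transition state of the methyl member, O4-C2 is less advanced than C9-C10. The two forming bonds can also be read as a pair: the mean share of their change in bond order that the two forming bonds have made at the transition state of the methoxy member, 14%, is smaller than that at the transition state of the methyl member, 23%. Placed on the path, the transition state is early in both members. How evenly do the two bonds change? The synchronicity at the transition state of the methoxy member, 0.16, is smaller than that at the transition state of the methyl member, 0.39.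

The step ends at `COc1cc(=O)c(-c2ccncc2)c(C)o1` and `Cc1cc(=O)c(-c2ccncc2)c(C)o1`, each with a six-membered ring that holds one oxygen. Between the two ends of the step, the calculation has it that the reaction energy in electronic energy between the separate, relaxed molecules of the two sides at ωB97M-V/def2-TZVP//B3LYP-D3(BJ)/def2-SVP in the gas phase for the methoxy member, -73.4 kcal/mol, is lower than that for the methyl member, -60.0 kcal/mol.

Does the barrier go along with the progress of C9-C10 at the transition state in this pair?

In this pair the lower barrier in electronic energy above the separated molecules at ωB97M-V/def2-TZVP//B3LYP-D3(BJ)/def2-SVP in the gas phase goes with the smaller share of its change in bond order that C9-C10 has made at the transition state.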